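The two partners are `[CH2:5]=[C:7](F)[CH:9]=[O:6]` and `[CH2:2]=[C:8](OC)OC`. In the first, C7 bears the fluorine and stands between the methylene end C5 and the aldehyde carbon C9, whose oxygen is O6. In the second, C8 bears both methoxy groups and is doubly bonded to the methylene end C2. The product `CO[C:8]1(OC)[CH2:2][O:6][CH:9]=[C:7](F)[CH2:5]1` is a six-membered ring with one oxygen in it. To reach it, C5-C8 forms and O6-C2 forms. Within the four-atom chain, C5-C7 drops to a single bond, C9-O6 drops to a single bond, and C7-C9 rises to a double bond. In the other partner, C8-C2 drops to a single bond. The carbon that carries the two methoxy groups thus ends up joined to C5, and the unsubstituted methylene C2 ends up on oxygen.

The forecaster reasoned that fluorine and carbonyl group pull electron density from C5, and that the methoxy groups push density onto C2. It reasoned that the natural pairing would join C2 to C5 and C8 to O6, and that the path in question does the opposite. The polar match of the partners would therefore be lost, and the barrier was expected to exceed that of the natural pairing. With no clear channel of charge transfer for either bond, the forecaster expected both bonds to form in a single continuous event, with no plateau on the way. It thought that carbon-carbon bonds generally run ahead in cycloadditions of this kind, so C5-C8 should change before O6-C2. The forecaster argued that poorly matched partners should place the transition state midway between the two ends.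

Two conventions come before the numbers. For the energies, the level is B3LYP-D3(BJ)/def2-SVP in the gas phase and the energies are given in electronic energy, unless something else is named; a barrier is counted from the complex of the two partners. For the bonds, by bond order is meant the Wiberg bond order in the IAO basis.

On the reactant side, the thing to look at is the pair of contacts across which the ring will close: 23% into the stretch of the path in which the bonds change, the electronic energy at B3LYP-D3(BJ)/def2-SVP in the gas phase stands at 27.4 kcal/mol above the complex of the two partners; C5-C8 is 2.37 Å long (bond order 0.13), O6-C2 is 2.21 Å long (0.15). The next question is where the top of the profile lies, and the transition state lies at 50% of the stretch of the path in which the bonds change. At that summit the calculation finds a barrier of 36.8 kcal/mol in electronic energy above the complex of the two partners at B3LYP-D3(BJ)/def2-SVP in the gas phase. On the same geometries, the second method gives a barrier of 43.3 kcal/mol in electronic energy above the complex of the two partners at ωB97M-V/def2-TZVP//B3LYP-D3(BJ)/def2-SVP in the gas phase. As to the height, the blind forecast of 26.0 kcal/mol for the barrier in electronic energy above the complex of the two partners at B3LYP-D3(BJ)/def2-SVP in the gas phase was 10.8 kcal/mol too low. Regarding the location of the saddle point, the blind forecast that the transition state would be central holds: judged by how far the bond changes have come, the transition state is central.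

How do the two new bonds stand relative to one another? C5-C8 is half changed at 52% of the stretch of the path in which the bonds change, and O6-C2 is half changed at 53% of that stretch. The blind forecast that C5-C8 would change before O6-C2 along the path stays open: the calculation does not settle it. For the form of the path as a whole, the forecast that the path would run in one stage holds: along the path the bonds change in one stage.

What remains is the product end, where the ring atoms have taken up their new neighbours: 99% into the stretch of the path in which the bonds change, the electronic energy at B3LYP-D3(BJ)/def2-SVP in the gas phase stands at 1.2 kcal/mol above the complex of the two partners; C5-C8 is 1.62 Å long (bond order 0.91), O6-C2 is 1.54 Å long (0.90).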